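The bonds to be made and broken stand at the two ends of a carbon chain in `Fc1cccc([C:5](=[CH2:9])/[CH:8]=[CH:7]\[CH3:6])c1>>Fc1cccc(/[C:5]([CH3:9])=[CH:8]/[CH:7]=[CH2:6])c1`: H6-C9 forms and H6-C6 breaks.

Where does the hydrogen start, and where does it land? H6 sits on C6, a methyl carbon in the reactant, and it lands on C9, the methylene end of the alkene on C5. C6 and C9 are linked through C7, C8 and C5, so H6 passes from one end of a chain of five carbons to the other. Reactant and product are isomers.

What does the change do to each end? C6 carries three hydrogens as drawn in the reactant and two in the product, where it has become a methylene end. C9 carries two hydrogens in the reactant and three in the product, where it has become a methyl group. C7 and C8 each keep their one hydrogen, and C5 has none on either side.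

What becomes of the double bonds? The chain holds two on each side, and their positions change. C6-C7 rises to a double bond, and C8-C5 rises to a double bond. C7-C8 drops to a single bond, and C5-C9 drops to a single bond. The carbon skeleton keeps all its connections.

How are the chain's ends placed as drawn? In the reactant, C5 and C6 stand on the same side of the C7-C8 double bond. In the product, C7 and C9 stand on the same side of the C8-C5 double bond, and the aromatic ring stands opposite C7.

And the ring itself? It is a ring of six carbons on C5, with fluorine meta to that attachment, and it stays on C5 throughout.

How high is the saddle point between these two structures?

No structure was relaxed in a solvent: each number there rests on single points at the gas-phase geometries and is set against the gas phase; energies are electronic, at B3LYP-D3(BJ)/def2-SVP, the barrier counted from the minimum at the reactant end of the path; 0.5 kcal/mol or less counts as about the same.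

The calculation finds a barrier of 32.3 kcal/mol in the gas phase for this hydrogen shift.

In acetonitrile the conductor-like model lowers the barrier by 0.3 kcal/mol and SMD lowers it by 0.5 kcal/mol: both count as about the same as in the gas phase.

In toluene the conductor-like model lowers the barrier by 0.2 kcal/mol and SMD lowers it by 0.2 kcal/mol: both count as about the same as in the gas phase.

In the conductor-like model the barrier comes out about the same in acetonitrile and in toluene: 0.1 kcal/mol apart.

Charges are IAO charges.

The named atoms are the chain carbons C5, C6, C7, C8 and C9 and the migrating hydrogen H6, and the bonds that change at them are H6-C9, H6-C6, C6-C7, C8-C5, C7-C8 and C5-C9.

The named atoms bear about as much charge, whatever its sign, at the transition state as at the reactant end of the path.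

Of every 100 steps computed alike whose named atoms bear about as much charge, signs aside, at the transition state, acetonitrile in the conductor-like model lowers the barrier in 51, leaves it about the same in 33 and raises it in 16: this step is one of the 33 with about the same barrier; in SMD acetonitrile leaves this step's barrier about the same.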